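I read the groups off the drawing: `CC(=O)[C:7](C)=[N+:3]=[N-:5].C[C:8](C1CC1)=[S:9]>>CC(=O)[C@@:7]1(C)[N:3]=[N:5][C@:8](C)(C2CC2)[S:9]1`. C7 carries a methyl group and an acetyl group, so a carbonyl carbon sits right next to a reacting atom. C7 is double-bonded to N3, which carries the formal plus charge, and N5 at the end of the chain carries the formal minus charge. C8 carries a methyl group and a cyclopropyl ring, and it is double-bonded to S9. Neither C7 nor C8 bears a hydrogen. Two bonds form, C7-S9 and N5-C8. C7-N3 drops to a single bond. S9-C8 drops to a single bond. The new ring holds C7, N3, N5, C8 and S9, five atoms in all. The step drawn here, read from left to right, is a 1,3-dipolar cycloaddition of a diazo compound to a thiocarbonyl group.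

Now my questions. How high is the barrier of this step? From where do I count it? How far does the number move when I keep the structures and change the level? Where does the step end?

I start with the height, and I fix my convention. Here the level is ωB97M-V/def2-TZVP//B3LYP-D3(BJ)/def2-SVP in the gas phase, energies are told in electronic energy and a barrier is measured from the separated molecules, save where something else is named. The calculation gives a barrier of 9.2 kcal/mol at ωB97M-V/def2-TZVP//B3LYP-D3(BJ)/def2-SVP in the gas phase, in electronic energy, above the separated molecules.

Next, the starting point. Two zeros stand open to me: the separated molecules and the complex of the two partners. With the complex as my zero I get a barrier of 16.6 kcal/mol at ωB97M-V/def2-TZVP//B3LYP-D3(BJ)/def2-SVP in the gas phase, in electronic energy, above the complex of the two partners. I want the distance between those two zeros on the level of the optimised geometry. Counted from the complex of the two partners the barrier in electronic energy at B3LYP-D3(BJ)/def2-SVP in the gas phase is 9.2 kcal/mol higher than counted from the separated molecules. The depth of the complex is no sharp number here: in a double-zeta basis close partners borrow each other's basis functions, and that lowers both the complex and the transition state by a few kcal/mol against the separated molecules.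

Now I turn to the method and leave the geometries alone. Level after level on the same structures (the saddle point and the minima on both sides, from B3LYP-D3(BJ)/def2-SVP), the barrier in electronic energy above the separated molecules in the gas phase reads 6.6 kcal/mol at B3LYP-D3(BJ)/def2-SVP, 17.5 kcal/mol at B3LYP/6-31G(d), 11.3 kcal/mol at M06-2X/def2-TZVP, 9.5 kcal/mol at ωB97X-D/def2-SVP and 9.2 kcal/mol at ωB97M-V/def2-TZVP. I take each shift in turn. With B3LYP-D3(BJ)/def2-SVP as the reference, B3LYP/6-31G(d)//B3LYP-D3(BJ)/def2-SVP gives a barrier, counted from the separated molecules, that is 10.9 kcal/mol higher, in electronic energy in the gas phase. Next, with B3LYP-D3(BJ)/def2-SVP as the reference, M06-2X/def2-TZVP//B3LYP-D3(BJ)/def2-SVP gives a barrier, counted from the separated molecules, that is 4.7 kcal/mol higher, in electronic energy in the gas phase. Then, with B3LYP-D3(BJ)/def2-SVP as the reference, ωB97X-D/def2-SVP//B3LYP-D3(BJ)/def2-SVP gives a barrier, counted from the separated molecules, that is 2.9 kcal/mol higher, in electronic energy in the gas phase.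

Last question: where the step ends. The ring is closed in `CC(=O)[C@@:7]1(C)[N:3]=[N:5][C@:8](C)(C2CC2)[S:9]1`, with C7-S9 and N5-C8 in place. The step has a reaction energy of -17.4 kcal/mol at ωB97M-V/def2-TZVP//B3LYP-D3(BJ)/def2-SVP in the gas phase, in electronic energy, between the minima at the two ends of the path. It shows a reaction energy of -8.5 kcal/mol at B3LYP-D3(BJ)/def2-SVP in the gas phase, in electronic energy, between the minima at the two ends of the path.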